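The bonds to make and break, in the step `O=C(OC)c1c(Cc2cc(OC)c(c(OC[CH:2]=[CH2:5])[c:8]2)OC)c2cc(ccc2[nH]1)OC>>C1[C@@H:2]([c:8]2c(O1)c(c(OC)cc2Cc1c2cc(OC)ccc2[nH]c1C(OC)=O)OC)[CH2:5]`: C2-C8 forms, and no drawn bond breaks. C5-C2 is a double bond in the reactant and becomes a single bond in the product. As drawn, the step is an attack of an aryl radical on an allyl group that makes a five-membered ring.

Now the surroundings. C8 is the aryl carbon that bears no substituent in the reactant, and it carries the radical. One ring neighbour of C8 holds the allyl ether oxygen; the other holds the methylene bridge to the indole. That indole carries an ester group and a methoxy group, and the aryl ring carries two methoxy groups. C2 is the inner alkene carbon, joined to the methylene next to the oxygen, and C5 is the terminal methylene. The new bond closes a ring through C8, the neighbouring aryl carbon, the oxygen, that methylene and C2. In the product, C5 is a methylene end on the new ring, and the radical sits there.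

What stays open? How far apart are C2 and C8 at the transition state? What length does C5-C2 have there? The optimised transition state shows C2-C8 of length 2.33 Å at the saddle and C5-C2 at 1.34 Å in the transition structure. For comparison, the computation gives C5-C2 measuring 1.32 Å at the start of the path and C5-C2 at 1.48 Å at the product end. Beside these stands C2-C8 at 1.52 Å at the path's product end.

On to the energies: how high does the barrier lie, and what is the reaction energy? For these, barriers start from the starting minimum, in gas-phase free energy (low modes after Grimme, 298 K, 1 atm). The source of both energies and geometries is OrbMol v2, a neural network potential. The closure has a 3.1 kcal/mol barrier. The same step carries a reaction energy that comes to -32.7 kcal/mol between the path's two minima. The path began from a single initial conformer. The potential was trained to match ωB97M-V/def2-TZVPD.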